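Two bonds have to be made in `CC[C:6]#[N+:3][N-:5]C.C1C[C:8](=[O:7])C1>>CC[C:6]1=[N:3][N:5](C)[C:8]2(CCC2)[O:7]1`: C6-O7 and N5-C8. Nothing has to break outright: C6-N3 is drawn triple on the left and double on the right, and O7-C8 drops to a single bond. The step drawn here, read from left to right, is a 1,3-dipolar cycloaddition of a nitrile imine to a carbonyl group. Partner A is `CC[C:6]#[N+:3][N-:5]C`, which bears N3, N5 and C6, and partner B is `[O:7]=[C:8]1CCC1`, which bears O7 and C8. C6 carries an ethyl group, N5 a methyl group, and C8 is the carbonyl carbon of a four-membered ring.

What has to be known before anything can be said of this step? Do the two new bonds grow through a single saddle point, or does an intermediate lie between? How far has each come at the saddle point? Which partner gives electrons?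

Start with the geometry. The calculation finds a single imaginary frequency of 334i cm-1, and the optimised structure, in which the reacting atoms form a ring of five atoms, has lengths of 2.11 Å for C6-O7 and 2.15 Å for N5-C8 at the transition state. For scale, the product has C6-O7 measuring 1.37 Å at the product end of the path and N5-C8 measuring 1.46 Å.

Distances alone leave the progress of each bond open, and bond orders are needed for that. Here, the charges are IAO charges and the bond orders are of Wiberg's kind, in the IAO basis, at B3LYP-D3(BJ)/def2-SVP. The bond order of C6-O7 at the transition state, 0.22, is smaller than that of N5-C8, 0.32. C6-O7 has covered 21% of the way to its product bond order at the transition state, and N5-C8 has covered 32% of the way to its product bond order. The two drawn multiple bonds stand at a C6-N3 bond order of 2.17 and an O7-C8 bond order of 1.59.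

Where does this point lie between the two ends? The saddle point is early. Is there an intermediate to look for? The path runs in one stage, with a synchronicity of 0.80 at the transition state.

Now the electrons: in which direction do they go? Among the frontier orbitals, the gap from the HOMO of partner B to the LUMO of partner A at B3LYP-D3(BJ)/def2-SVP, 6.5 eV, is larger than the gap from the HOMO of partner A to the LUMO of partner B at B3LYP-D3(BJ)/def2-SVP, 4.9 eV. The atoms can be checked as well. On partner B, O7 goes from -0.41 e on O7 at the reactant end of the path to -0.46 e on O7 at the transition state. On partner A, C6 goes from -0.02 e on C6 at the reactant end of the path to 0.17 e on C6 at the transition state.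

Only the energies remain: how high is the climb? Note that unless something else is named, an energy here is an electronic energy with zero-point energy at M06-2X/def2-TZVP on geometries from B3LYP-D3(BJ)/def2-SVP in the gas phase, and a barrier is counted from the separated molecules. The calculation arrives at a barrier in electronic energy with zero-point energy above the separated molecules at M06-2X/def2-TZVP//B3LYP-D3(BJ)/def2-SVP in the gas phase that comes to 6.7 kcal/mol. And where does the step end? It closes with a reaction energy of -50.5 kcal/mol in electronic energy with zero-point energy between the separate, relaxed molecules of the two sides at M06-2X/def2-TZVP//B3LYP-D3(BJ)/def2-SVP in the gas phase.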